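`C/[CH:6]=[CH:7]/[CH2:2][Si:9](F)(F)F>>C[C@H:6]([CH:7]=[CH2:2])[Si:9](F)(F)F`

`F/[CH:6]=[CH:7]/[CH2:2][Si:9](F)(F)F>>F[C@H:6]([CH:7]=[CH2:2])[Si:9](F)(F)F`

Each of the two reactions drawn here, read from left to right, is a 1,3-silyl shift of an allylsilane.

The single change between the two structures is the group on C6: a methyl group in the methyl member, a fluorine atom in the fluoro member. Each reactant is a three-carbon allyl chain, with a double bond between C6 and C7, a methylene carbon C2 at the other end, and a trifluorosilyl group, with its silicon atom Si9, on C2. In both reactions the Si9-C2 bond breaks and the Si9-C6 bond forms. C7-C6 drops to a single bond and C2-C7 rises to a double bond. The varied group sits directly on C6, the atom that gains the bond to silicon. Each product has a terminal vinyl group, C2 and C7, attached to C6, which carries a hydrogen atom, the trifluorosilyl group, and the methyl group or the fluorine atom.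

At 1.0 kcal/mol or less a gap counts as too close to call; each structure is the one optimised at B3LYP-D3(BJ)/def2-SVP, whatever the level of its energy; the barriers are told in electronic energy, in the gas phase; a barrier means, for both members, the height above the reactant at its lowest located minimum.

The barriers at B3LYP-D3(BJ)/def2-SVP are 47.1 kcal/mol for the methyl member and 53.6 kcal/mol for the fluoro member; the gap is 6.5 kcal/mol, and the lower barrier is the methyl member's.

At B3LYP-D3(BJ)/def2-TZVP, the methyl member has a barrier of 49.9 kcal/mol and the fluoro member one of 55.4 kcal/mol, a gap of 5.5 kcal/mol with the methyl member as the lower.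

The change from B3LYP-D3(BJ)/def2-SVP to B3LYP-D3(BJ)/def2-TZVP moves the methyl member's barrier by +2.8 kcal/mol and the fluoro member's by +1.8 kcal/mol; the fluoro member's barrier less the methyl member's makes a gap of +6.5 kcal/mol before the change and of +5.5 kcal/mol after, a move of 1.0 kcal/mol.

Among 245 counted pairs that 186 reactions of the class form, a single barrier moves by a median of 1.3 kcal/mol, the gap of a pair by a median of 0.1 kcal/mol, signs left aside; eight of ten gaps keep within 0.4 kcal/mol; among the 158 pairs with a called gap at B3LYP-D3(BJ)/def2-SVP the order is the same at B3LYP-D3(BJ)/def2-TZVP for 149, the other way round for none and too close to call for 9; this pair is among those counted.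

If a further pair of this class is in question, the gap at B3LYP-D3(BJ)/def2-SVP stands for the gap at B3LYP-D3(BJ)/def2-TZVP, give or take 0.4 kcal/mol in eight cases of ten; against a gap's 0.1 kcal/mol, a barrier's own median move is 1.3 kcal/mol: twice as much or more; how true either level is lies outside these numbers.

Here the gap moves by 1.0 kcal/mol and so lies beyond the 0.4 kcal/mol that eight of ten keep; the pair's order holds: the methyl member has the lower barrier at B3LYP-D3(BJ)/def2-SVP and at B3LYP-D3(BJ)/def2-TZVP.

How often such an estimate holds was counted on some computed cases of the class; for further cases it may hold less often.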